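At the reactant end of the path stand the two partners of this reaction: `C[N-:7][N+:5]#[C:6]C(F)(F)F.Clc1ccccc1C[C:3]#[CH:2]>>C[n:7]1[n:5][c:6](C(F)(F)F)[c:3](Cc2ccccc2Cl)[cH:2]1`.

The step drawn here, read from left to right, is a 1,3-dipolar cycloaddition of a nitrile imine to an alkyne.

In the first partner a methyl group is bonded to N7, which carries the formal negative charge. N7 is joined to N5, which carries the formal positive charge, and N5 is joined by a triple bond to C6. C6 bears the trifluoromethyl group. In the second partner C3 and C2 are joined by a triple bond. C2 is the terminal carbon and bears a hydrogen. C3 bears a methylene group, and that methylene group is joined to a benzene ring with a chlorine on the neighbouring ring carbon.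

Two bonds form in the drawing, C6-C3 and N7-C2, and they close the atoms of the two partners into a ring. The drawn product holds a five-membered ring. Its ring atoms run N7, N5, C6, C3, C2, with the methyl group on N7, the trifluoromethyl group on C6 and the methylene group on C3. The triple bonds C6-N5 and C3-C2 of the partners appear in the product as ring bonds.

The drawing leaves the energies and the timing of these two new bonds open, and from here on the calculation speaks. What follows is electronic energy at B3LYP-D3(BJ)/def2-SVP in the gas phase wherever nothing else is named, with each barrier counted from the complex of the two partners. By bond order is meant the Wiberg bond order in the IAO basis.

Where on the path does the transition state lie? The transition state comes at 21% of the stretch of the path in which the bonds change. The atoms to look at there are C6 and C3, and N7 and C2. 21% into the stretch of the path in which the bonds change, the electronic energy at B3LYP-D3(BJ)/def2-SVP in the gas phase stands at 14.0 kcal/mol above the complex of the two partners; C6-C3 is 2.40 Å long (bond order 0.22), N7-C2 is 2.33 Å long (0.22).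

How high is the barrier? The calculation arrives at a barrier of 14.0 kcal/mol in electronic energy above the complex of the two partners at B3LYP-D3(BJ)/def2-SVP in the gas phase. Beside it stands a barrier of 15.7 kcal/mol in electronic energy above the complex of the two partners at ωB97M-V/def2-TZVP//B3LYP-D3(BJ)/def2-SVP in the gas phase.

Which of the two new bonds has come further at the transition state? At the transition state, N7-C2 and C6-C3 are about equally far along.

And how far have the two forming bonds come in bond order? The two forming bonds have made 17% of their change in bond order at the transition state, on average: by that measure (under 40% early, over 60% late) it is early; where it lies on the way, in per cent of the stretch, is another measure.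

Do N7-C2 and C6-C3 change together along the path, or one after the other? Along the path N7-C2 and C6-C3 change together. Along the path the bonds change in one stage.

Where does each of them reach the middle of its change? N7-C2 reaches half of its change at 47% of the stretch of the path in which the bonds change, and C6-C3 reaches half of its change at 48% of that stretch.

The next place to look is again at C6-C3 and N7-C2. 76% into the stretch of the path in which the bonds change, the electronic energy at B3LYP-D3(BJ)/def2-SVP in the gas phase stands at 57.4 kcal/mol below the complex of the two partners; C6-C3 is 1.70 Å long (bond order 1.02), N7-C2 is 1.57 Å long (1.03).

At 76% of that stretch the path is not yet at its end: the energy there lies 51.2 kcal/mol above the minimum at the product end of the path. The step has a reaction energy in electronic energy between the minima at the two ends of the path at B3LYP-D3(BJ)/def2-SVP in the gas phase that comes to -108.6 kcal/mol.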